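Take the reaction as drawn: `COC[C:3]#[C:6][CH2:1][O:9][S@:2](C)=O>>COC[C:3](=[C:6]=[CH2:1])[S@@:2](C)(=O)=[O:9]`. What sits on the reacting atoms? C3 carries a methoxymethyl group, C1 is a methylene carbon bonded to O9, and S2 carries a methyl group and an oxo oxygen alongside O9. As drawn, from left to right, this step is a [2,3] rearrangement of a propargyl sulfinate to an allenyl sulfone.

What do you have on the left? An open-chain alkyne: C3 and C6 are joined by a triple bond, C6 carries C1, and O9 links C1 to S2. And on the right? An open-chain allene: C3, C6 and C1 stand in a row joined by two double bonds, and C1 is a terminal methylene. C3 bears the methoxymethyl group and S2, and S2 bears its methyl group and two oxo oxygens, one of which is O9.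

Which bonds are new, and which are gone? C3-S2 forms, and C1-O9 breaks. What happens to the bonds in between? C6-C1 rises to a double bond, O9-S2 rises to a double bond, and C3-C6 is drawn triple on the left and double on the right. At the transition state you can count the reacting atoms as a ring of five: C3, C6, C1, O9 and S2.

The energies are electronic, in the gas phase; the geometries come from B3LYP-D3(BJ)/def2-SVP and stay the same at both levels; each reaction energy is taken between the reactant and the product, each at its lowest located minimum. For this step the calculation gives a reaction energy of -12.0 kcal/mol at M06-2X/def2-TZVP and of -15.3 kcal/mol at ωB97M-V/def2-TZVP: a shift of -3.3 kcal/mol. Over 78 counted steps of this class, the same change of level shifts the reaction energy by -3.1 kcal/mol in the median, by -3.6 kcal/mol to -2.5 kcal/mol in eight of ten; this step is among those counted and lies inside that span. With a further step of this class in hand, the estimate of the reaction energy at ωB97M-V/def2-TZVP is the value at M06-2X/def2-TZVP less 3.1 kcal/mol; the margin is 0.6 kcal/mol, as far as that span reaches from the median; what the margin covers is the shift's spread among the counted steps, not the error of either level. Worked on this step, -12.0 kcal/mol less 3.1 kcal/mol makes -15.1 kcal/mol, against -15.3 kcal/mol at ωB97M-V/def2-TZVP, a gap of 0.2 kcal/mol, inside the margin.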